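`[CH2:8]=[N+:6]=[N-:1].C[C:9]([N+](=O)[O-])=[CH2:4]`

Both reactions start from diazomethane, `[CH2:8]=[N+:6]=[N-:1]`, and an alkene whose C4 is a bare methylene end and whose C9 carries two groups. One group on C9 is a methyl group in both alkenes. The other is the group that varies: a nitro group in `[CH2:4]=[C:9](C)[N+](=O)[O-]` and a dimethylcarbamoyl group in `[CH2:4]=[C:9](C)C(=O)N(C)C`. Two bonds form, C8-C4 and N1-C9, and the reacting atoms make up a ring of five atoms at the transition state. C4-C9 drops to a single bond, and C8-N6 drops to a single bond. The varied group stands on C9, an atom that gains a bond, and C4 lies next to it.

The forecaster reasoned that diazomethane would be an electron-rich dipole and that the alkene would accept density from it. The barrier was thought to depend on the strength of the acceptor on C9. The forecaster expected a stronger acceptor to lower the empty orbital of the alkene and with it the barrier. The forecaster judged the nitro group to be about the strongest neutral acceptor available. It reasoned that the amide nitrogen would feed its lone pair into the carbonyl and blunt the pull of the dimethylcarbamoyl group. It expected the nitro member to have the lower barrier, and it guessed a definite size for the gap between the two.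

The level is ωB97M-V/def2-TZVP//B3LYP-D3(BJ)/def2-SVP in the gas phase and the energies are given in electronic energy, unless something else is named; a barrier is counted from the separated molecules. On the order of the two barriers, the blind forecast that the nitro member would have the lower barrier holds: the barrier in electronic energy above the separated molecules at ωB97M-V/def2-TZVP//B3LYP-D3(BJ)/def2-SVP in the gas phase for the dimethylcarbamoyl member, 13.6 kcal/mol, is higher than that for the nitro member, 9.4 kcal/mol. For the size of the separation, the blind forecast of 5.0 kcal/mol for the gap by which the nitro member would lie below the other, both barriers taken in electronic energy above the separated molecules at ωB97M-V/def2-TZVP//B3LYP-D3(BJ)/def2-SVP in the gas phase, came out 0.8 kcal/mol too large, which counts as a hit. In the calculation, the barrier in electronic energy above the separated molecules at ωB97M-V/def2-TZVP//B3LYP-D3(BJ)/def2-SVP in the gas phase of the dimethylcarbamoyl member lies 4.2 kcal/mol above that of the nitro member.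

Now the two transition states. Charges are IAO charges and bond orders are Wiberg bond orders in the IAO basis, at B3LYP-D3(BJ)/def2-SVP. The transition state is early in both members. The questions now go to N1-C9, the new bond at the atom with the varied group, and to its partner C8-C4. At the transition state of the nitro member, C8-C4 is further along than N1-C9. Across the pair, the two members are about the same in the mean share of their change in bond order that the two forming bonds have made, the charge on C8, the charge on N1 and the charge on C4, all at the transition state. On the atom that carries the varied group, the charge on C9 at the transition state of the dimethylcarbamoyl member, -0.09 e, is more negative than that at the transition state of the nitro member, 0.00 e. The evenness of the bond changes comes out as a synchronicity of 0.67 at the transition state of the nitro member beside a synchronicity of 0.72 at the transition state of the dimethylcarbamoyl member.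

The step ends in the ring compounds `C[C@]1([N+](=O)[O-])CCN=N1` and `CN(C)C(=O)[C@@]1(C)CCN=N1`, and the reaction energy in electronic energy between the separate, relaxed molecules of the two sides at ωB97M-V/def2-TZVP//B3LYP-D3(BJ)/def2-SVP in the gas phase for the nitro member, -39.2 kcal/mol, and that for the dimethylcarbamoyl member, -39.2 kcal/mol, are about the same. A second pair of barriers comes from the geometry optimisation itself: the barrier in electronic energy above the separated molecules at B3LYP-D3(BJ)/def2-SVP in the gas phase for the dimethylcarbamoyl member, 10.1 kcal/mol, is higher than that for the nitro member, 5.6 kcal/mol.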